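The forecaster thought first of the fragment that is released, an alkyne where an alkene might have been expected. It reasoned that turning a double bond into a triple bond while a carbon-carbon single bond breaks should be expensive. The forecaster judged a hydroxy group a poor substituent for a triple bond, so that the products should lie above the reactant in energy.

What stands on the page? The reactant is `C[CH:1]([C:3](O)=[CH2:7])[C:9](N)=[CH2:8]`. C1 carries a methyl group, the branch through C3 with its hydroxy group, and the branch through C9 with its amino group. Between reactant and products C1-C3 breaks, H7-C7 breaks, and C8-H7 forms. The products are `C/[CH:1]=[C:9](\N)[CH3:8]` and `O[C:3]#[CH:7]`.

What would help the step, in the forecaster's view? The forecaster argued that the amino group on C9 and the methyl group on C1 should stabilise the emerging alkene. It reasoned that these effects would only trim a barrier that should stay above that of a fragmentation releasing an alkene.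

What should the transition state look like? The forecaster reasoned that a step climbing so much in energy should have a late transition state. It expected C1-C3 to be close to severed there, and it expected H7 to have left C7 by a clear stretch of H7-C7.

The energies are electronic energies at B3LYP-D3/TZVP in the gas phase, each side as the set optimised it, each molecule on its own: the energies and the saddle point come from the RGD1 data set, which assigned the saddle point to this reaction with a trained classifier and reports no path followed from it at a DFT level. Ours are the bond orders (Wiberg, IAO basis) and the IAO charges, at B3LYP-D3(BJ)/def2-SVP on the set's geometries.

Where does the hydrogen sit at the saddle point? The six reacting atoms form a ring, and in it the optimised structure has an H7-C7 distance of 1.78 Å at the transition state. On this length, the forecast of 1.40 Å for H7-C7 is 0.38 Å shorter than the calculated value. The other side of the hydrogen shows a C8-H7 distance of 1.18 Å.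

How long is the breaking carbon-carbon bond? The same structure has a C1-C3 distance of 2.04 Å. The forecast of 2.15 Å for C1-C3 is 0.11 Å longer than the calculated value and counts as a hit.

How far has each bond come? In bond order, H7-C7 has made 80% of its change in bond order, and C8-H7 has made 77% of its change in bond order. For the carbon-carbon bond, C1-C3 has made 55% of its change in bond order. On average the three forming and breaking bonds stand at 70% of their change in bond order. As to the look of the saddle point, the blind forecast that the transition state would be late holds: the transition state is late.

How do the two sides compare in energy? The calculation finds a 47.0 kcal/mol reaction energy. For the way back there is a 26.0 kcal/mol reverse barrier above the separate products.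

How high is the climb? The forward direction has a barrier above the reactant that comes to 73.0 kcal/mol. Here the blind forecast of 58.0 kcal/mol for the barrier lies 15.0 kcal/mol under the calculated value.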